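The methyl member: `COC(=O)CN1C(=O)[CH:9]=[CH:10]C1=O.C[C:7](=[O:8])[O:6][OH:3]>>COC(=O)CN1C(=O)[C@H:9]2[C@@H:10](C1=O)[O:3]2.C[C:7]([OH:8])=[O:6]`

The trifluoromethyl member: `COC(=O)CN1C(=O)[CH:9]=[CH:10]C1=O.FC(F)(F)[C:7](=[O:8])[O:6][OH:3]>>COC(=O)CN1C(=O)[C@@H:9]2[C@H:10](C1=O)[O:3]2.FC(F)(F)[C:7]([OH:8])=[O:6]`

Taken from left to right as drawn, each of the two reactions is an epoxidation of an alkene by a peracid (the Prilezhaev reaction).

Same in both: the alkene partner on the left-hand side, `COC(=O)CN1C(=O)[CH:9]=[CH:10]C1=O`. Its five-membered ring holds a nitrogen, two carbonyl carbons and the two alkene carbons, and the nitrogen carries a methylene that leads to an ester group. Beside this alkene, each left-hand side has a peracid: C7 has a double bond to O8 and a single bond to O6, O6 is bonded to O3, and O3 carries H3. Each right-hand side has two molecules. One is the epoxide `COC(=O)CN1C(=O)[C@H]2O[C@H]2C1=O`, whose three-membered ring consists of C9, C10 and O3. The other is a carboxylic acid, with C7 double-bonded to O6 and singly bonded to O8, and with the former H3 on O8.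

In both members three bonds form: C9-O3, C10-O3 and H3-O8. Two break: O3-H3 and O3-O6. C9-C10 drops to a single bond, C7-O8 drops to a single bond, and O6-C7 rises to a double bond.

One group separates the members: the methyl group of the methyl member is the trifluoromethyl group of the trifluoromethyl member. It sits directly on C7, an atom whose bonds change, on both sides. On the left-hand side, O3 lies two bonds along from C7, through O6. On the right-hand side, the group belongs to the acid, a separate molecule from the epoxide ring.

Right-hand side less left-hand side, taken between the separate, relaxed molecules of the two sides: that is either member's reaction energy; lower means further towards the negative; at 1.0 kcal/mol or less apart, two reaction energies are too close to call; the same structures, those optimised at B3LYP-D3(BJ)/def2-SVP, are used at both levels; the four reaction energies are electronic energies, computed for the gas phase.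

At M06-2X/def2-TZVP the reaction energy of the methyl member is -46.7 kcal/mol and that of the trifluoromethyl member -50.2 kcal/mol: the trifluoromethyl member is lower in reaction energy by 3.5 kcal/mol.

For the reaction energy at ωB97M-V/def2-TZVP the calculation returns -43.6 kcal/mol for the methyl member and -47.0 kcal/mol for the trifluoromethyl member: a difference of 3.4 kcal/mol, and the trifluoromethyl member lies lower.

Subtracting the methyl member's reaction energy from the trifluoromethyl member's gives the energy of a formal exchange: the trifluoromethyl member's reaction forwards, the methyl member's backwards.

The methyl member's reaction energy shifts by +3.1 kcal/mol between M06-2X/def2-TZVP and ωB97M-V/def2-TZVP; the trifluoromethyl member's shifts by +3.2 kcal/mol: the difference goes from -3.5 kcal/mol to -3.4 kcal/mol, a change of 0.1 kcal/mol.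

From 492 reactions of this class 756 pairs were formed and counted: this change of level shifts a reaction energy by 3.1 kcal/mol and the difference within a pair by 0.2 kcal/mol, median sizes; in eight pairs out of ten the difference changes by at most 0.4 kcal/mol; 420 pairs can be ranked at M06-2X/def2-TZVP, and at ωB97M-V/def2-TZVP the ranking is unchanged in 391, reversed in none and lost, as too close, in 29; this pair is one of the pairs counted for the class.

Looking ahead to the next pair of this class, the difference at M06-2X/def2-TZVP serves as the estimate at ωB97M-V/def2-TZVP, to within 0.4 kcal/mol eight times out of ten; the lower member stays the lower in 391 of 420 pairs that can be ranked; for a single reaction energy the median shift is 3.1 kcal/mol: at least twice a difference's 0.2 kcal/mol; the accuracy of either level is not what these counts test.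

This pair's own difference changes by 0.1 kcal/mol between the two settings, within the rule's 0.4 kcal/mol; the ranking is the same both times: the trifluoromethyl member lies lower at M06-2X/def2-TZVP and at ωB97M-V/def2-TZVP.

How often such an estimate holds was counted on some computed cases of the class; for further cases it may hold less often.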